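`C[C@H:7]1[S:9][CH:1]=[C:3]1c1ccco1>>C/[CH:7]=[C:3](\c1ccco1)[CH:1]=[S:9]`

`CC(=O)O[C:3]1=[CH:1][S:9][C@H:7]1C>>CC(=O)O/[C:3]([CH:1]=[S:9])=[CH:7]\C`

The pair shown is made of two reactions of a single class: from left to right as drawn, a four-electron ring opening of a 2H-thiete each time.

The 2-furyl member and the acetoxy member share their four reacting atoms, S9, C1, C3 and C7, and the methyl group on C7. On the left-hand side of each reaction these four atoms form a four-membered ring, with S9 bonded to C1 and to C7, a double bond drawn between C1 and C3, and C7 as the one saturated ring carbon, bearing a hydrogen beside the methyl group. On the right-hand side of each reaction stands an open chain in which S9, C1, C3 and C7 lie in a row, with the methyl group at its C7 end. In both members S9-C7 breaks. S9-C1 rises to a double bond, C3-C7 rises to a double bond, and C1-C3 drops to a single bond. The one changed group is the substituent on C3. In the 2-furyl member it is a furan ring, joined to C3 through a ring carbon next to the ring oxygen; in the acetoxy member it is the acetoxy group, joined to C3 through its single-bonded oxygen. On both sides of each reaction this group sits on C3 itself, an atom whose bonds change.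

The four numbers rest on the structures optimised at B3LYP-D3(BJ)/def2-SVP; a reaction energy is, for both members, the difference between the reactant and the product, each at its lowest located minimum, left-hand side subtracted from right-hand side; what is compared throughout is the electronic reaction energy in the gas phase; a difference of 1.0 kcal/mol or less is too close to call; above that, the lower reaction energy is the more negative or less positive one. At B3LYP-D3(BJ)/def2-SVP, -4.2 kcal/mol is computed as the reaction energy of the 2-furyl member, -9.4 kcal/mol as that of the acetoxy member: the acetoxy member is lower in reaction energy by 5.2 kcal/mol. The reaction energies at ωB97M-V/def2-TZVP are 1.6 kcal/mol (the 2-furyl member) and -3.8 kcal/mol (the acetoxy member): the acetoxy member is lower in reaction energy by 5.4 kcal/mol. The difference, the acetoxy member's reaction energy less the 2-furyl member's, is itself a reaction energy: that of a formal exchange, the acetoxy member's reaction run forwards and the 2-furyl member's run backwards. On going from B3LYP-D3(BJ)/def2-SVP to ωB97M-V/def2-TZVP the reaction energy of the 2-furyl member shifts by +5.8 kcal/mol, the one of the acetoxy member by +5.6 kcal/mol; with its sign, the difference is -5.2 kcal/mol before and -5.4 kcal/mol after the change, 0.2 kcal/mol apart. In this class, where 54 pairs of 45 reactions are counted, this change of level shifts a reaction energy by 6.2 kcal/mol and the difference within a pair by 1.0 kcal/mol, median sizes; in eight pairs out of ten the difference changes by at most 1.8 kcal/mol; 40 pairs can be ranked at B3LYP-D3(BJ)/def2-SVP, and at ωB97M-V/def2-TZVP the ranking is unchanged in 35, reversed in none and lost, as too close, in 5; that count includes this pair. For one more pair from the class, carry the difference at B3LYP-D3(BJ)/def2-SVP over unchanged; eight times out of ten the difference at ωB97M-V/def2-TZVP lies within 1.8 kcal/mol of that; in 35 of the 40 ranked pairs the lower member stays the same; for a single reaction energy the median shift is 6.2 kcal/mol, two times the difference's 1.0 kcal/mol or more; whether either level is right in itself, these counts do not say. In this pair the difference changes by 0.2 kcal/mol, within the rule's 1.8 kcal/mol; the acetoxy member stays the lower member, at B3LYP-D3(BJ)/def2-SVP and at ωB97M-V/def2-TZVP.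

How often such an estimate holds was counted on some computed cases of the class; for further cases it may hold less often.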